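Student: How high is the barrier for opening this ring, and how close does a forecast made from the drawings alone come to it?

Start with what the forecaster could see, and what not. It had the two drawn structures, the list of bonds that change, the method and the medium. It had no energy, no length and no charge from the calculation.

The drawings are quickly read. The reactant `C[C:7]1=[C:8](N)[NH:9][CH2:6][N:3]1N` is a five-membered ring. In it the methylene carbon C6 sits between the two ring nitrogens N3 and N9, and the carbons C7 and C8 complete the ring. C7 carries a methyl group, while C8 and N3 carry an amino group each. The product `C[C:7](/[C:8](N)=[NH+:9]\[CH2-:6])=[N:3]/N` is an open chain. C6-N3 breaks, and no new bond is made in exchange. As drawn, C6 ends with a formal negative charge and N9 with a formal positive one.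

Now the reasoning. The forecaster reasoned that a charge-separated species would have to be made with no solvent to stabilise it. It expected the amino groups and the methyl group to help as donors, but it thought that their help would not remove this problem. The open product should therefore lie above the neutral ring in energy. The forecaster argued that the barrier would have to carry that cost, with an extra cost on top for reorganising the pi system. The forecaster inferred that the transition state should look like the product, with the carbon-nitrogen bond largely broken and stretched accordingly.

Then the calculation, beginning with geometry. The ring starts with C6-N3 at 1.46 Å at the reactant end of the path, and the optimised saddle point has C6-N3 at 2.35 Å at the transition state. On this distance, the forecast of 2.20 Å for C6-N3 is 0.15 Å shorter than the calculated value and counts as a hit. The saddle point carries a single imaginary frequency of 402i cm-1.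

Next comes the question of how far the bond has come. A word on definitions: charges are IAO charges and bond orders are Wiberg bond orders in the IAO basis, at B3LYP-D3(BJ)/def2-SVP. The breaking bond is left with a C6-N3 bond order of 0.45 at the transition state, and C6-N3 has covered 62% of the way to its product bond order. Its neighbours in the ring show a C6-N9 bond order of 1.31 and an N3-C7 bond order of 1.28. The charges belong beside this. The methylene carbon goes from C6 with a charge of -0.03 e at the reactant end of the path to C6 with a charge of -0.23 e at the transition state. As for the place of the saddle point on the path, the blind forecast that the transition state would be late holds: this is a late transition state.

Now the energies, and their convention: barriers are counted from the minimum at the reactant end of the path; unless something else is named they are given in electronic energy, in the gas phase, at M06-2X/def2-TZVP//B3LYP-D3(BJ)/def2-SVP. The chain is separated from the ring by a reaction energy of 26.3 kcal/mol in electronic energy between the minima at the two ends of the path at M06-2X/def2-TZVP//B3LYP-D3(BJ)/def2-SVP in the gas phase. The climb to the saddle point comes out as a 55.8 kcal/mol barrier in electronic energy above the minimum at the reactant end of the path at M06-2X/def2-TZVP//B3LYP-D3(BJ)/def2-SVP in the gas phase. The blind forecast of 39.0 kcal/mol for the barrier in electronic energy above the minimum at the reactant end of the path at M06-2X/def2-TZVP//B3LYP-D3(BJ)/def2-SVP in the gas phase lies 16.8 kcal/mol under the calculated value.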